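`C[C:2](=O)[C:9](=O)[C:3](C=O)=[CH2:4]`

Let's start with the ring of the transition state in this reaction, four carbon atoms: C2, C9, C3 and C4. Here is the reaction as drawn: `C[C:2](=O)[C:9](=O)[C:3](C=O)=[CH2:4]>>C[C:2](=O)[CH2:4][C:3](C=O)=[C:9]=O`. Read the drawing with me. Walk round the ring: C2 to C9, C9 to C3, C3 to C4, and a new link from C4 to C2. In the reactant, C2 and C9 are neighbouring carbonyl carbons. C2 also carries a methyl group, C3 carries a formyl group, and C4 is a methylene end, doubly bonded to C3.

Now compare the two sides, and you will see that every edge of the ring changes. C2-C4 forms and C9-C2 breaks. C9-C3 rises to a double bond, and C3-C4 drops to a single bond. So the acetyl group, C2 with its methyl group and its oxygen, moves from C9 to C4. In the product, C9 carries double bonds to C3 and to its oxygen, and C4 is a methylene group between C2 and C3. The formyl group stays on C3 throughout, outside the ring.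

A word on the numbers you are about to meet: unless something else is named, an energy here is an electronic energy at B3LYP-D3(BJ)/def2-SVP in the gas phase, and a barrier is counted from the minimum at the reactant end of the path. Also, charges are IAO charges and bond orders are Wiberg bond orders in the IAO basis.

Now fix your eye on C2-C4 and C9-C2 as we walk the path. In the calculation, at 1% of the stretch of the path in which the bonds change the electronic energy at B3LYP-D3(BJ)/def2-SVP in the gas phase is 29.7 kcal/mol above the minimum at the reactant end of the path, with C2-C4 at 2.47 Å (bond order 0.05), C9-C2 at 1.58 Å (0.86).

Where does the transition state lie? The transition state comes at 46% of the stretch of the path in which the bonds change. And how far have the forming and breaking bonds come at that saddle point? The two forming and breaking bonds have made 48% of their change in bond order at the transition state, on average: by that measure (under 40% early, over 60% late) it is central; where it lies on the way, in per cent of the stretch, is another measure. Across this stretch, along the path the bonds change in one stage.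

How high is the saddle point? The calculation finds a 72.2 kcal/mol barrier in electronic energy above the minimum at the reactant end of the path at B3LYP-D3(BJ)/def2-SVP in the gas phase. Right beside it stands a 76.0 kcal/mol barrier in electronic energy above the minimum at the reactant end of the path at ωB97M-V/def2-TZVP//B3LYP-D3(BJ)/def2-SVP in the gas phase.

Past the saddle point, return to C2-C4 and C9-C2. At 98% of the stretch of the path in which the bonds change the electronic energy at B3LYP-D3(BJ)/def2-SVP in the gas phase is 8.8 kcal/mol above the minimum at the reactant end of the path, with C2-C4 at 1.58 Å (bond order 0.93), C9-C2 at 2.36 Å (0.05). The point at 98% of that stretch is not the path's end: its energy stands 20.4 kcal/mol above the minimum at the product end of the path. For the step as a whole you have a reaction energy in electronic energy between the minima at the two ends of the path at B3LYP-D3(BJ)/def2-SVP in the gas phase that comes to -11.6 kcal/mol.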